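`COC(=O)[N-:9]/[N+:4](C)=[N:3]/C.CS[C:2]#[C:6]C`

Five atoms make up the ring in which the bonds change at the saddle point: N9, N4 and N3 from one molecule, C2 and C6 from the other. The step as drawn runs `COC(=O)[N-:9]/[N+:4](C)=[N:3]/C.CS[C:2]#[C:6]C>>COC(=O)[N:9]1[N:4](C)[N:3](C)[C:2](SC)=[C:6]1C`. As drawn, from left to right, this step is a 1,3-dipolar cycloaddition of an azimine to an alkyne.

Take the azimine on its own, `C/[N:3]=[N+:4](\C)[N-:9]C(=O)OC`. It holds an open chain of three nitrogens, N9, N4 and N3. N4 is the middle atom; it carries the formal positive charge and a methyl group. N9, at one end, carries the formal negative charge and a methoxycarbonyl group, whose carbonyl carbon is bonded straight to this reacting atom. N3, at the other end, carries a methyl group. The drawing joins N3 to N4 by a double bond and N4 to N9 by a single bond.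

The alkyne, `C[C:6]#[C:2]SC`, is a small molecule built around the triple bond between C2 and C6. C2 bears a methylthio group, with the sulfur atom bonded directly to C2. C6 bears a plain methyl group. Neither alkyne carbon carries a hydrogen.

The labels fix the pairing. N3 goes to C2 and N9 goes to C6, which puts the nitrogen with the methyl group on the carbon with the sulfur, and the nitrogen with the methoxycarbonyl group on the carbon with the methyl group. Two bonds form, N3-C2 and N9-C6, and no bond breaks in the drawing. N3-N4 drops to a single bond. C2-C6 goes from triple to double as drawn. N4-N9 is drawn single on both sides.

The product, `COC(=O)[N:9]1[C:6](C)=[C:2](SC)[N:3](C)[N:4]1C`, is a ring made of N9, N4, N3, C2 and C6, with three nitrogens in a row and the double bond between the two carbons. It carries no formal charges. The bookkeeping is easy for anyone who makes molecules: every atom of both partners ends up in this one product, and each reacting atom keeps the group it came with. That is the methoxycarbonyl group on N9, methyl groups on N4, N3 and C6, and the methylthio group on C2.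

One question remains for the path: how far have N3-C2 and N9-C6 come at the saddle point?

How far a bond has come means the share that it has made of its change in Wiberg bond order between the path's two ends; energies are electronic, at B3LYP-D3(BJ)/def2-SVP, in the gas phase, counted from the complex of the two partners. The step has a barrier of 21.7 kcal/mol and a reaction energy of -43.6 kcal/mol. The saddle point in numbers: N3-C2 2.18 Å (bond order 0.32) and N9-C6 2.15 Å (bond order 0.31). The 158 steps of its class, computed alike, have a median of 30% for how far the two forming bonds have come at the saddle point, and eight of ten lie between 28% and 32%; here it is 31% on the mean: this step lies at the upper edge of that span, within a point of its end. Cut in two at their median reaction energy, -51.5 kcal/mol, these steps stand so: the more downhill half has its saddle points at a median of 29%, the other half at 30%: within a point of each other: in this class the two halves do not part; this step is of the less downhill half. Three classes computed alike, in the order of their median reaction energies, each with that median and with the median of how far the bonds have come at its saddle points: this step's own class, 158 steps: -51.5 kcal/mol, 30%; 657 steps of the kind a 1,3-dipolar cycloaddition of a diazo compound to an alkene: -23.3 kcal/mol, 34%; 152 steps of the kind a [1,5]-sigmatropic shift of a silyl group around a cyclopentadiene ring: +1.4 kcal/mol, 51%. In this step's class the bonds have come within 2 points of the class's median in eight of ten or more of the steps: so much to allow for on a next step of the class. At the more reliable ωB97M-V/def2-TZVP the median reaction energy for the 1,3-dipolar cycloaddition of a diazo compound to an alkene would be about -31 kcal/mol in place of -23.3 kcal/mol.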